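In `C[CH:7]=[CH2:6].[H]/N=[C:3](\N)[C:4](C)=O>>[H]/N=[C:3](\N)[CH2:6][CH:7](C)[C:4](C)=O`, the alkene carbon C7 of propene carries a methyl group and one hydrogen, and C6 is a terminal methylene end with two hydrogens. In the other molecule C3 and C4 are bonded to each other and neither bears hydrogen: C3 carries an imine nitrogen and an amino nitrogen, C4 a methyl group and a carbonyl oxygen. The class of this step gathers steps that start from two molecules, drawn from a public data set and recomputed at one level, in each of which, as here, two carbon-carbon bonds form, a carbon-carbon bond breaks and a carbon-carbon double bond becomes a single bond. For the class it counts which bonds change and which of them share an atom, nothing else in the molecules; no member has more than 10 non-hydrogen atoms. The molecule with the two nitrogens is an amidine whose central carbon C3 bears an acetyl group. C6-C3 forms, joining the methylene end of propene to the amidine carbon. C7-C4 forms, joining the methyl-bearing alkene carbon to the carbonyl carbon. In the same step C4-C3 breaks and C7-C6 drops to a single bond. At the saddle point C3, C4, C7 and C6 make up a ring of four atoms. The product is an open chain: the amidine carbon C3 now bears the methylene group C6, and the ketone carbon C4 now bears the methine carbon C7 with its methyl group. The two barriers told here count from the separated molecules; in this class two molecules meet at the saddle point; all at B3LYP-D3(BJ)/def2-SVP in the gas phase, the geometries and harmonic frequencies too. To the electronic barrier is added the change in zero-point energy, the energy that a molecule's vibrations keep even at absolute zero. +1.4 kcal/mol: that is the correction of this step, whose barrier is 60.4 kcal/mol in electronic energy and 61.8 kcal/mol with zero-point energy. +0.9 kcal/mol is the median correction over 186 of the class's steps, and +0.1 kcal/mol to +1.5 kcal/mol holds four in five of them; the step told here lies inside that range. With only the electronic barrier of a further step in hand: add 0.9 kcal/mol, keep 0.8 kcal/mol as margin; at least four of five counted steps lay inside. For this step the sum is 61.3 kcal/mol, the computed barrier 61.8 kcal/mol: a gap of 0.5 kcal/mol, inside the margin.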